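Study note on `CCC[C:1]#[N+:2][S-:6].c1cncc([C:7]#[CH:3])c1>>CCC[c:1]1[n:2][s:6][cH:3][c:7]1-c1cccnc1`: the bonds to make are C1-C7 and S6-C3. As drawn, from left to right, this step is a 1,3-dipolar cycloaddition of a nitrile sulfide to an alkyne. The left side has two molecules. `CCC[C:1]#[N+:2][S-:6]` is the nitrile sulfide: C1 carries a propyl chain and a triple bond to N2, N2 has the formal plus charge, and S6, at the end of the chain of heavy atoms, has the formal minus charge. `[CH:3]#[C:7]c1cccnc1` is the alkyne: C7 is attached to a pyridine ring, at the carbon meta to the ring nitrogen, and C3 is the terminal carbon, with one hydrogen. The right side has one molecule, `CCC[c:1]1[n:2][s:6][cH:3][c:7]1-c1cccnc1`, an isothiazole: a five-membered ring with sulfur bonded to nitrogen, plus a pyridine ring as substituent. Its ring runs C1, N2, S6, C3, C7 and back to C1. The new bonds join C1 to the substituted alkyne carbon, C7, and S6 to the terminal one, C3. At the reacting atoms, C1 has the propyl chain, C7 the pyridine ring and C3 its hydrogen, while S6 has only its two ring bonds. No link between two atoms is gone: C1-N2 and C7-C3, triple on the left, are ring bonds on the right, and the product carries no formal charges. The energies are electronic, in the gas phase; reaction energies are differences between the separate, relaxed molecules of the two sides; one set of geometries, optimised at B3LYP-D3(BJ)/def2-SVP, serves both levels. For this step the calculation gives a reaction energy of -78.8 kcal/mol at B3LYP-D3(BJ)/def2-SVP and of -76.0 kcal/mol at B3LYP-D3(BJ)/def2-TZVP, a shift of +2.8 kcal/mol. Over 396 counted steps of this class, shifts run from +1.8 kcal/mol to +4.3 kcal/mol in eight cases of ten, with a median of +3.0 kcal/mol; this step is among those counted and lies inside that span. With a further step of this class in hand, add 3.0 kcal/mol to the value at B3LYP-D3(BJ)/def2-SVP, and the result estimates that step's reaction energy at B3LYP-D3(BJ)/def2-TZVP, with a margin of 1.3 kcal/mol, as far as that span reaches from the median; it is the shift's spread that the margin measures: how near either level comes to the true value is another matter. This step by the rule: -78.8 kcal/mol plus 3.0 kcal/mol comes to -75.8 kcal/mol; the value computed at B3LYP-D3(BJ)/def2-TZVP is -76.0 kcal/mol; the two values lie 0.2 kcal/mol apart, inside the margin.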